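The bonds that have to break in `F[C:7]1=[CH:2][C@@H:6]2[CH:5]=[CH:10][C@H:4]1[CH2:8][CH2:9]2>>F[c:7]1[cH:2][cH:6][cH:5][cH:10][cH:4]1.[CH2:8]=[CH2:9]` are C6-C9 and C4-C8. The step drawn here, read from left to right, is a retro-Diels-Alder loss of an alkene from a bicyclooctadiene to an arene. The starting molecule is a six-membered carbon ring, bridged across C4 and C6 by the two-carbon unit C8-C9. Its ring double bonds are C2-C7 and C10-C5. Fluorine sits on C7, which stands next to the bridgehead C4. C4 and C6, the two bridgeheads, each carry one hydrogen, and C8 and C9 are methylene carbons. The product side holds two molecules. One is fluorobenzene, `F[c:7]1[cH:2][cH:6][cH:5][cH:10][cH:4]1`, a benzene ring with fluorine on C7. The other is ethene, `[CH2:8]=[CH2:9]`, where C8-C9 rises to a double bond. In the benzene ring, C6-C2, C6-C5, C7-C4 and C4-C10 gain double-bond character, and C2-C7 and C10-C5 become benzene ring bonds. By reaction energy is meant the difference between the separate, relaxed molecules of the two sides; the two levels differ in how the energy is computed, not in the structures: the geometries are those of B3LYP-D3(BJ)/def2-SVP; electronic energies in the gas phase are used throughout. This step's reaction energy is -4.4 kcal/mol at B3LYP-D3(BJ)/def2-SVP and -10.8 kcal/mol at B3LYP-D3(BJ)/def2-TZVP; that is a shift of -6.4 kcal/mol. Over 149 counted steps of this class, the same change of level shifts the reaction energy by -6.1 kcal/mol in the median, by -6.6 kcal/mol to -5.8 kcal/mol in eight of ten; among those counted, this step lies inside that span. For a further step of this class, take 6.1 kcal/mol off the value at B3LYP-D3(BJ)/def2-SVP, and the result estimates that step's reaction energy at B3LYP-D3(BJ)/def2-TZVP, with a margin of 0.5 kcal/mol (how far that span reaches from its median); it is the shift's spread that the margin measures: how near either level comes to the true value is another matter. For this step the rule yields -4.4 kcal/mol less 6.1 kcal/mol, that is -10.5 kcal/mol; the calculation at B3LYP-D3(BJ)/def2-TZVP has -10.8 kcal/mol, 0.3 kcal/mol away, inside the margin. This step's reaction energy is better taken from ωB97M-V/def2-TZVP, which on the same geometries gives -0.8 kcal/mol.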